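Let us begin with what the forecaster has in front of it: the drawn structures, the bonds that change, the level and the medium. It has no energy, no distance and no bond order from the calculation. We put the same drawing on the board: `CC(O)[C:5]([OH:8])([NH:9][CH:10]=[O:7])[CH2:6]N>>CC(O)[C:5](=[O:8])[NH:9][CH:10]([OH:7])[CH2:6]N`.

Read the left side with us. C5 carries four groups: the hydroxyl oxygen O8 with its H8, the nitrogen N9, the aminomethyl carbon C6, and a carbon bearing a methyl and a hydroxyl group. N9 in turn carries the formyl group, with C10 double-bonded to O7. On the right, C5 has become a carbonyl carbon, still joined to N9, and C10 now holds O7-H8, N9 and C6. So two bonds form, C10-C6 and O7-H8, and two break, C6-C5 and O8-H8. In the same step C5-O8 rises to a double bond and C10-O7 drops to a single bond. The chain C5, N9, C10 stays linked on both sides, so C6 passes from one end of that chain to the other, and H8 passes from O8 to O7.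

What would somebody make of this with no computer at hand? The forecaster reasoned that C6 and H8 should shift in a single group transfer through a cyclic arrangement. It thought such a carbon shift should be costly because the breaking carbon-carbon bond would be strong and unpolarised. The forecaster argued that the migrating carbon would stand between C5 and C10 with poor orbital overlap. It also expected the proton transfer to be only partly coupled to the carbon shift. The forecaster concluded that the barrier should lie in the range of neutral thermal carbon-shift rearrangements. For the geometry, the forecaster expected C6-C5 to be stretched past a normal single bond. H8 should be roughly shared between O8 and O7. The forecaster expected the bond changes to stand about midway, so the transition state should be central.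

Now we turn to the energies: what follows is electronic energy at ωB97M-V/def2-TZVP on geometries from B3LYP-D3(BJ)/def2-SVP in the gas phase wherever nothing else is named, with each barrier counted from the minimum at the reactant end of the path. The step as a whole carries a -1.4 kcal/mol reaction energy in electronic energy between the minima at the two ends of the path at ωB97M-V/def2-TZVP//B3LYP-D3(BJ)/def2-SVP in the gas phase. How high is the climb between the two ends? It comes out as a barrier of 82.8 kcal/mol in electronic energy above the minimum at the reactant end of the path at ωB97M-V/def2-TZVP//B3LYP-D3(BJ)/def2-SVP in the gas phase. The blind forecast of 45.0 kcal/mol for the barrier in electronic energy above the minimum at the reactant end of the path at ωB97M-V/def2-TZVP//B3LYP-D3(BJ)/def2-SVP in the gas phase lies 37.8 kcal/mol under the calculated value.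

Next, the distances at the top of that climb. How far has C6 travelled from C5? The optimised structures give C6-C5 at 1.55 Å at the reactant end of the path and C6-C5 at 2.16 Å at the transition state. The forecast of 2.10 Å for C6-C5 is 0.06 Å shorter than the calculated value and counts as a hit.

Where is the proton at that moment? On the way to O7-H8 at 0.98 Å at the product end of the path, the path passes through O7-H8 at 1.06 Å at the transition state. As for that distance, the forecast of 1.20 Å for O7-H8 is 0.14 Å longer than the calculated value. On the other side of the proton we write O8-H8 at 0.98 Å at the reactant end of the path and O8-H8 at 1.50 Å at the transition state. So H8 lies further towards O7 than the roughly shared position that the forecaster expected. The fourth distance on the board belongs to the new carbon-carbon contact, and the calculation has C10-C6 at 2.34 Å against C10-C6 at 1.54 Å at the product end of the path.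

Distances are one way of looking at the saddle, and we need a second vocabulary for the rest: by bond order is meant the Wiberg bond order in the IAO basis, by charge the IAO charge, at B3LYP-D3(BJ)/def2-SVP. At the carbon end of the drawing we have C6-C5 with a bond order of 0.40 at the transition state and C10-C6 with a bond order of 0.25. At the proton end stand O8-H8 with a bond order of 0.23 and O7-H8 with a bond order of 0.62. Around C5 we note C5-O8 with a bond order of 1.41 and N9-C5 with a bond order of 0.88, and around C10 we note C10-O7 with a bond order of 1.30 and C10-N9 with a bond order of 1.10.

The charges come in pairs. For the migrating carbon we note a charge of -0.15 e on C6 at the reactant end of the path, then a charge of -0.29 e on C6 at the transition state. For the carbon it leaves we note a charge of 0.31 e on C5 at the reactant end of the path, then a charge of 0.35 e on C5 at the transition state.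

How far has each bond come? C6-C5 has covered 58% of the way to its product bond order, and C10-C6 has covered 25% of the way to its product bond order. O8-H8 has covered 78% of the way to its product bond order, and O7-H8 has covered 76% of the way to its product bond order. Along the path O8-H8 and O7-H8 change together. Along the path C10-C6 lags behind O8-H8. On average the four forming and breaking bonds stand at 59% of their change in bond order at the transition state. That brings us to the position of the transition state on the path. The blind forecast that the transition state would be central holds: the transition state is central.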